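On seeing the structures, the forecaster thought of a five-membered ring made in one kinetic event. An azide and an enal are drawn on the left, a ring holding three nitrogens and two carbons on the right. To fix the names: partner A is `CC(C)[N:5]=[N+:1]=[N-:2]`, which bears N1, N2 and N5, and partner B is `C/[CH:8]=[CH:7]/C=O`, which bears C7 and C8. From the drawings alone, N5-C7 forms and N2-C8 forms.

What did the forecaster make of the two ends? The forecaster mistook N2 for the nucleophilic end of the azide, which is in fact the substituted nitrogen, N5. It reasoned that C8 should be electrophilic through its conjugation with the aldehyde group. The forecaster concluded that N2-C8 should be the more advanced bond at the saddle point, and that N5-C7 would trail it. The isopropyl group on N5 was expected to add to that difference. On the height of the climb, the forecaster argued that the enal should offer the azide's filled orbital a good empty partner, but that an alkyl azide would be an ordinary dipole. A moderate barrier was therefore expected. The forecaster judged that both forming bonds would stand about midway between the contact of the complex and the final single bonds, so that the saddle point should be central.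

What has to be known to test any of this? To begin with, whether there is one saddle point at all, and what it looks like. The optimised structure has a single imaginary frequency of 379i cm-1, and the reacting atoms form a ring of five atoms with the enal s-trans. As for the course of the path, along the path the bonds change in one stage.

Next, how long is each forming bond there? The geometry shows N5-C7 measuring 2.13 Å at the transition state. For this distance, the forecast of 2.35 Å for N5-C7 came out 0.22 Å too long. At the other end of the ring the calculation finds N2-C8 measuring 2.04 Å. The forecast of 2.15 Å for N2-C8 came out 0.11 Å too long, which counts as a hit.

A length alone does not tell how much bonding has been made, and that needs a definition. Throughout, by bond order is meant the Wiberg bond order in the IAO basis, by charge the IAO charge, at B3LYP-D3(BJ)/def2-SVP. With that settled, the saddle point carries a bond order of 0.32 for N5-C7 at the transition state and a bond order of 0.43 for N2-C8. Does charge pass between the molecules on the way? In the calculation there is a net charge of 0.01 e on partner A at the transition state and a net charge of -0.01 e on partner B at the transition state.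

How high is the climb, and counted from where? The convention comes before the number: the level is ωB97M-V/def2-TZVP//B3LYP-D3(BJ)/def2-SVP in the gas phase and the energies are given in electronic energy, unless something else is named; a barrier is counted from the complex of the two partners. The computed result is a barrier of 23.7 kcal/mol in electronic energy above the complex of the two partners at ωB97M-V/def2-TZVP//B3LYP-D3(BJ)/def2-SVP in the gas phase. Against this value, the blind forecast of 21.0 kcal/mol for the barrier in electronic energy above the complex of the two partners at ωB97M-V/def2-TZVP//B3LYP-D3(BJ)/def2-SVP in the gas phase came out 2.7 kcal/mol too low. Beyond the saddle point lies a reaction energy of -22.5 kcal/mol in electronic energy between the minima at the two ends of the path at ωB97M-V/def2-TZVP//B3LYP-D3(BJ)/def2-SVP in the gas phase.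

One question is left: where on the way from reactants to product does the saddle point stand? Bond orders answer it as a share of the whole change. N5-C7 stands at 33% of its change in bond order at the transition state, and N2-C8 stands at 44% of its change in bond order. Over the pair, the two forming bonds have made 39% of their change in bond order on average. On the position itself, the blind forecast that the transition state would be central does not hold: the saddle point is early.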